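`CC(=O)O/[CH:7]=[CH:9]/[CH:4]=[CH:2]/C.N#C[C:5]#[CH:8]>>CC(=O)O[C@H:7]1[CH:9]=[CH:4][C@@H:2](C)[C:5](C#N)=[CH:8]1`

`CO/[CH:7]=[CH:9]/[CH:4]=[CH:2]/C.N#C[C:5]#[CH:8]>>CO[C@@H:7]1[CH:9]=[CH:4][C@H:2](C)[C:5](C#N)=[CH:8]1`

Taken from left to right as drawn, the one reaction is a Diels-Alder reaction with an alkyne as the dienophile and so is the other.

The single change between the two structures is the group on C7: an acetoxy group in the acetoxy member, a methoxy group in the methoxy member. Each group is joined to C7 through its oxygen. On the left-hand side of each reaction stand two molecules. One is an open-chain diene, with double bonds C9-C7 and C2-C4 joined through the single bond C4-C9, a methyl group on C2 and the varied group on C7, at one end of the diene. The other is common to both members: the alkyne C5-C8, with a cyano group on C5 and a hydrogen on C8. On the right-hand side stands one molecule, a six-membered ring of C7, C9, C4, C2, C5 and C8. Two new bonds close that ring: C2-C5 forms and C7-C8 forms. C4-C9 rises to a double bond. C9-C7 drops to a single bond, C2-C4 drops to a single bond, and C5-C8 drops to a double bond. On both sides the varied group sits directly on C7, an atom whose bonds change, and on the right-hand side C7 is one end of the new bond C7-C8.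

For both members the reaction energy is taken between the separate, relaxed molecules of the two sides, right-hand side less left-hand side; the structures of reactants and products were optimised once, at B3LYP-D3(BJ)/def2-SVP, and their harmonic frequencies come from that level too; neither the level nor the medium changes: each number is a reaction energy at B3LYP-D3(BJ)/def2-SVP in the gas phase; a difference of 1.0 kcal/mol or less is too close to call; above that, the lower reaction energy is the more negative or less positive one; the conditions behind a free energy are an ideal gas at 1 atm for each molecule, and 298.15 K; two molecules end as one in both reactions: translation and rotation are given up for vibration, a loss of entropy that the free energy counts and the electronic energy does not.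

In electronic energy, -62.7 kcal/mol is computed as the reaction energy of the acetoxy member, -59.1 kcal/mol as that of the methoxy member, so that the acetoxy member lies 3.6 kcal/mol lower.

The acetoxy member has a reaction energy of -45.1 kcal/mol in free energy, the methoxy member one of -42.4 kcal/mol; the two differ by 2.7 kcal/mol, with the acetoxy member the lower.

Run the methoxy member's reaction forwards and the acetoxy member's backwards, on paper: the energy of that exchange is the methoxy member's reaction energy less the acetoxy member's.

As the kind of energy changes, the acetoxy member's reaction energy shifts by +17.6 kcal/mol, the methoxy member's by +16.7 kcal/mol; that takes the difference from +3.6 kcal/mol to +2.7 kcal/mol: a change of 0.9 kcal/mol.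

From 89 reactions of this class 67 pairs were formed and counted: the median sizes are 16.5 kcal/mol for the shift of a reaction energy and 0.4 kcal/mol for the change of a difference; in eight pairs out of ten the change stays at 0.6 kcal/mol or less; for the 53 pairs that can be ranked in electronic energy, the ranking in free energy is the same in 51, reversed in none and too close to call in 2; that count includes this pair.

For a pair of the class that was not counted, take the difference in free energy to be its value in electronic energy: within 0.6 kcal/mol of that value eight times out of ten; the lower member stays the lower in 51 of 53 pairs that can be ranked; single reaction energies are shifted at least twice as much, 16.5 kcal/mol against 0.4 kcal/mol in the median; the counts compare one setting with the other and give no verdict on the harmonic treatment.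

Carried over unchanged, this pair's difference would be off by 0.9 kcal/mol, outside the 0.6 kcal/mol allowed; the acetoxy member stays the lower member, in electronic energy and in free energy.

How often such an estimate holds was counted on some computed cases of the class; for further cases it may hold less often.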